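`CC[N+:3](=[CH2:4])[O-:7].COC(=O)[C:5]#[N:6]`

Five atoms make up the ring in which the bonds of this case change: C4, N3 and O7 come from one reactant, C5 and N6 from the other. The reaction as drawn is `CC[N+:3](=[CH2:4])[O-:7].COC(=O)[C:5]#[N:6]>>CC[N:3]1[CH2:4][N:6]=[C:5](C(=O)OC)[O:7]1`. As drawn, from left to right, this step is a 1,3-dipolar cycloaddition of a nitrone to a nitrile. In `CC[N+:3](=[CH2:4])[O-:7]`, N3 carries a formal positive charge, an ethyl group, a double bond to the methylene carbon C4 and a single bond to O7, which carries the formal negative charge. In `COC(=O)[C:5]#[N:6]`, C5 is joined to N6 by a triple bond and carries the ester group. The product `CC[N:3]1[CH2:4][N:6]=[C:5](C(=O)OC)[O:7]1` is a five-membered ring running N3, C4, N6, C5, O7 and back to N3, with the ethyl group still on N3 and the ester group still on C5. Reading the two sides against each other, two bonds form, C4-N6 and O7-C5. C4-N3 drops to a single bond, and N6-C5 is a double bond in the drawn product. The drawing settles which atoms end up joined. It leaves open where the transition state lies, how high it stands, and how the two new bonds share out their change along the path; these are taken up in turn below.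

What follows is electronic energy at B3LYP-D3(BJ)/def2-SVP in the gas phase wherever nothing else is named, with each barrier counted from the complex of the two partners. By bond order is meant the Wiberg bond order in the IAO basis. The atom pairs to watch are C4 with N6 and O7 with C5. 1% into the stretch of the path in which the bonds change, the electronic energy at B3LYP-D3(BJ)/def2-SVP in the gas phase stands at 4.6 kcal/mol above the complex of the two partners; C4-N6 is 2.58 Å long (bond order 0.07), O7-C5 is 2.40 Å long (0.08).

Where on that stretch does the transition state lie? The transition state comes at 54% of the stretch of the path in which the bonds change. How high does it stand? The calculation puts the climb at a barrier of 16.7 kcal/mol in electronic energy above the complex of the two partners at B3LYP-D3(BJ)/def2-SVP in the gas phase. Beside it stands a barrier of 17.9 kcal/mol in electronic energy above the complex of the two partners at ωB97M-V/def2-TZVP//B3LYP-D3(BJ)/def2-SVP in the gas phase. How far have the two forming bonds come there, by bond order? The two forming bonds have made 41% of their change in bond order at the transition state, on average: by that measure (under 40% early, over 60% late) it is central; where it lies on the way, in per cent of the stretch, is another measure. Is either of C4-N6 and O7-C5 in front at that point? C4-N6 and O7-C5 are about equally far along at the transition state. Do the two bonds change together along the path, or one after the other? Along the path C4-N6 and O7-C5 change together. At what point of the stretch is each of them half changed? C4-N6 is half changed at 60% of the stretch of the path in which the bonds change, and O7-C5 is half changed at 60% of that stretch. The path has a single stage.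

The bonds to read again are C4-N6 and O7-C5. 97% into the stretch of the path in which the bonds change, the electronic energy at B3LYP-D3(BJ)/def2-SVP in the gas phase stands at 10.4 kcal/mol below the complex of the two partners; C4-N6 is 1.52 Å long (bond order 0.94), O7-C5 is 1.40 Å long (1.00). The point at 97% of that stretch is not the path's end: its energy stands 6.3 kcal/mol above the minimum at the product end of the path. The calculation gives a reaction energy in electronic energy between the minima at the two ends of the path at B3LYP-D3(BJ)/def2-SVP in the gas phase that comes to -16.7 kcal/mol.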